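`CC(C)/[CH:4]=[S+:5]/[O-:6].COCC[C:7]#[CH:8]`

The ring in which the bonds change has five atoms, C4, S5, O6, C7 and C8, and the reaction as drawn shows where each one starts and ends: `CC(C)/[CH:4]=[S+:5]/[O-:6].COCC[C:7]#[CH:8]>>COCC[C:7]1=[CH:8][C@@H:4](C(C)C)[S:5][O:6]1`. C4 carries the isopropyl group and C7 the methoxyethyl chain. C4-C8 and O6-C7 are the two new bonds, C4-S5 drops to a single bond, and C7-C8 drops from a triple to a double bond. The step drawn here, read from left to right, is a 1,3-dipolar cycloaddition of a sulfine (a thiocarbonyl oxide) to an alkyne. This sulfine has two forms, and this step starts from the one with the larger group on carbon across from the oxygen; its barrier and reaction energy count from that form alone.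

What has to be known before anyone quotes a barrier for this step? Which kind of energy is meant? From which zero does the count start? How high is the saddle point on each reckoning? The terms of the count come next: unless the sentence names something else, read every energy as electronic energy at ωB97M-V/def2-TZVP on geometries from B3LYP-D3(BJ)/def2-SVP in the gas phase and every barrier as measured from the separated molecules.

On those terms the saddle point carries a barrier that comes to 22.3 kcal/mol above the separated molecules, in electronic energy at ωB97M-V/def2-TZVP//B3LYP-D3(BJ)/def2-SVP in the gas phase. What does zero-point energy make of that? The calculation has a barrier that comes to 23.2 kcal/mol above the separated molecules, in electronic energy with zero-point energy at ωB97M-V/def2-TZVP//B3LYP-D3(BJ)/def2-SVP in the gas phase. Next in line, enthalpy brings a barrier that comes to 22.8 kcal/mol above the separated molecules, in enthalpy at ωB97M-V/def2-TZVP//B3LYP-D3(BJ)/def2-SVP in the gas phase. A sceptic asks for free energy next, and the harmonic treatment yields a barrier that comes to 35.7 kcal/mol above the separated molecules, in free energy (harmonic, 1 atm) at ωB97M-V/def2-TZVP//B3LYP-D3(BJ)/def2-SVP in the gas phase.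

How were the soft vibrations handled, though? The treatment of low modes after Grimme gives each vibration an entropy between that of a harmonic oscillator and that of a free rotor, closer to the rotor the softer the vibration, while zero-point energy and enthalpy stay harmonic. With that treatment the count arrives at a barrier that comes to 36.9 kcal/mol above the separated molecules, in free energy (low modes after Grimme, 1 atm) at ωB97M-V/def2-TZVP//B3LYP-D3(BJ)/def2-SVP in the gas phase.

Which standard state goes with these figures? For the harmonic treatment, the other choice brings a barrier that comes to 33.9 kcal/mol above the separated molecules, in free energy (harmonic, 1 M) at ωB97M-V/def2-TZVP//B3LYP-D3(BJ)/def2-SVP in the gas phase. For the low modes, the same choice brings a barrier that comes to 35.0 kcal/mol above the separated molecules, in free energy (low modes after Grimme, 1 M) at ωB97M-V/def2-TZVP//B3LYP-D3(BJ)/def2-SVP in the gas phase.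

The second question is still open: from where does the count start? The two partners form a complex on the way to the saddle point, and that complex is a zero of its own. Taking it as the start, the calculation reports a barrier that comes to 23.8 kcal/mol above the complex of the two partners, in electronic energy at ωB97M-V/def2-TZVP//B3LYP-D3(BJ)/def2-SVP in the gas phase. The free-energy counterpart is a barrier that comes to 25.4 kcal/mol above the complex of the two partners, in free energy (low modes after Grimme, 1 atm) at ωB97M-V/def2-TZVP//B3LYP-D3(BJ)/def2-SVP in the gas phase.

How far apart do the two zeros lie at the level of the geometries? Counted from the complex of the two partners the barrier in electronic energy at B3LYP-D3(BJ)/def2-SVP in the gas phase is 5.7 kcal/mol higher than counted from the separated molecules. The depth of the complex is no sharp number here: in a double-zeta basis close partners borrow each other's basis functions, and that lowers both the complex and the transition state by a few kcal/mol against the separated molecules.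

Where does the step lead? The path ends with a reaction energy that comes to -60.8 kcal/mol between the minima at the two ends of the path, in electronic energy at B3LYP-D3(BJ)/def2-SVP in the gas phase. The step shows a reaction energy that comes to -50.8 kcal/mol between the minima at the two ends of the path, in electronic energy at ωB97M-V/def2-TZVP//B3LYP-D3(BJ)/def2-SVP in the gas phase.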